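`CC(=O)OCC(C)(C)[C:4]#[CH:8].C[S:1][OH:5]>>CC(=O)OCC(C)(C)[C:4](=[CH2:8])[S@@:1](C)=[O:5]`

`CC(C)(c1cccc(Cl)c1)[C:4]#[CH:8].C[S:1][OH:5]>>CC(C)(c1cccc(Cl)c1)[C:4](=[CH2:8])[S@@:1](C)=[O:5]`

Each of the two reactions drawn here, read from left to right, is a syn addition of a sulfenic acid to an alkyne over five centres, giving the vinyl sulfoxide.

Both reactions use the same reagent and the same reacting end of the alkyne. The reagent is a small sulfenic acid: a methyl group on S1, with S1 joined to O5, which carries H5. The other partner in each case is a terminal alkyne. C8 is the end carbon with its own hydrogen, and C4 is the inner alkyne carbon, attached to a carbon that carries two methyl groups.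

The same bonds change in both members. Two bonds form, C8-H5 and C4-S1, and one breaks, O5-H5. H5 passes from oxygen to the end carbon, and sulfur ends up on the inner carbon. C8-C4, a triple bond in the alkyne, is drawn as a double bond in the product, and S1-O5 goes from a single to a double bond.

The one change is the third substituent on the carbon next to C4. In the acetoxymethyl member it is a methylene joined through oxygen to an acetyl group. In the 3-chlorophenyl member it is a benzene ring with chlorine meta to the point of attachment. Neither group stands on C4 or C8: the chain runs C4, then the dimethyl carbon, then the group, which puts it further off from the reacting atoms.

Each product is a vinyl sulfoxide with a terminal methylene at C8, now holding the former H5, and with C4 carrying S1, which bears the methyl group and O5.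

Both kinds of energy are computed on one set of geometries, optimised at B3LYP-D3(BJ)/def2-SVP, with the harmonic frequencies from there; at 1.0 kcal/mol or less a gap counts as too close to call; the level B3LYP-D3(BJ)/def2-SVP and the gas phase apply to every barrier here; the two barriers have the same kind of zero: the separated molecules; the free energies are for 298.15 K, each molecule taken as an ideal gas at 1 atm; two freely moving molecules have become one body at the saddle point, which trades translation and rotation for vibration, and the free energy counts this trade where the electronic energy does not.

For the acetoxymethyl member the barrier in electronic energy is 5.1 kcal/mol, for the 3-chlorophenyl member it is 3.2 kcal/mol; between the two lies a gap of 1.9 kcal/mol, the 3-chlorophenyl member being the lower.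

The acetoxymethyl member comes to a barrier of 17.4 kcal/mol in free energy, the 3-chlorophenyl member to one of 15.8 kcal/mol, a gap of 1.6 kcal/mol with the 3-chlorophenyl member as the lower.

With the change of the kind of energy the acetoxymethyl member's barrier moves by +12.3 kcal/mol and the 3-chlorophenyl member's by +12.6 kcal/mol; the gap, the 3-chlorophenyl member's barrier less the acetoxymethyl member's, goes from -1.9 kcal/mol to -1.6 kcal/mol: a move of 0.3 kcal/mol.

With 274 pairs of 197 reactions of this class counted, a gap moves by 0.3 kcal/mol in the median where a barrier moves by 10.3 kcal/mol (sizes alone), and by 0.7 kcal/mol or less in eight pairs of ten; the order that is called in electronic energy, in 119 pairs, stands in free energy in 101, is turned round in none and is too close to call in 18; this pair is one of those counted.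

Turning to a further pair of the class, carry the gap over from electronic energy to free energy unchanged and allow 0.7 kcal/mol, which covers eight cases of ten; a single barrier is another matter: its median move, 10.3 kcal/mol, is at least twice the gap's, 0.3 kcal/mol; these numbers are on the change of the kind of energy alone, not on how true the harmonic treatment is.

Worked on this pair: a move of 0.3 kcal/mol, within the allowance of 0.7 kcal/mol; the 3-chlorophenyl member has the lower barrier in electronic energy and in free energy alike: the order holds.

How often such an estimate holds was counted on some computed cases of the class; for further cases it may hold less often.

B3LYP-D3(BJ)/def2-SVP puts the electronic barriers too low: on the same geometries ωB97M-V/def2-TZVP gives 12.5 kcal/mol for the acetoxymethyl member and 9.5 kcal/mol for the 3-chlorophenyl member.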